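`C1CO[B:8]([CH2:6][C:1]#[CH:4])O1.c1cc(C[CH:5]=[O:9])co1`

Six atoms to keep in view: B8, C6, C1, C4, C5 and O9, the ring that the reacting atoms form at the transition state, with O9 closing back onto B8. As drawn, the reaction is `C1CO[B:8]([CH2:6][C:1]#[CH:4])O1.c1cc(C[CH:5]=[O:9])co1>>c1cc(C[C@@H:5]([CH:4]=[C:1]=[CH2:6])[O:9][B:8]2OCCO2)co1`. The step drawn here, read from left to right, is a propargylboration of an aldehyde, in which the far end of the triple bond takes the carbonyl carbon over a ring of six.

Two molecules stand on the left. `[CH:4]#[C:1][CH2:6][B:8]1OCCO1` carries a five-membered ring of one boron, two oxygens and two carbons. `[O:9]=[CH:5]Cc1ccoc1` is an aldehyde, its carbonyl group joined through one methylene to a furan ring. Now by labels. B8 holds the methylene carbon C6, C6 is bonded to C1, and C1 is triple-bonded to C4, which carries one hydrogen. C5 is the carbonyl carbon, double-bonded to O9.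

Two bonds form: C4-C5 and B8-O9. One bond breaks: C6-B8. C4-C5 joins the two carbon skeletons, B8-O9 joins boron to the carbonyl oxygen, and C6-B8 is the one boron-carbon bond on the left. On the right, B8 carries three oxygens and no carbon, C5 carries four different groups, and C1 has a double bond on each side. So C1-C6 rises to a double bond and O9-C5 drops to a single bond, while C4-C1 goes from triple to double in the drawing.

Conventions for these notes: here the level is B3LYP-D3(BJ)/def2-SVP in the gas phase, energies are told in electronic energy and a barrier is measured from the complex of the two partners, save where something else is named. Also, by bond order is meant the Wiberg bond order in the IAO basis, by charge the IAO charge.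

What lengths and bond orders do C4-C5, B8-O9 and C6-B8 have on the way up, and what is the energy there? The point at 50% of the stretch of the path in which the bonds change has an electronic energy at B3LYP-D3(BJ)/def2-SVP in the gas phase of 8.9 kcal/mol above the complex of the two partners, with 2.42 Å for C4-C5 (bond order 0.16), 1.59 Å for B8-O9 (0.63), 1.68 Å for C6-B8 (0.75).

Where does the transition state lie? The transition state lies at 59% of the stretch of the path in which the bonds change.

How high is the saddle point? The calculation gives a 9.8 kcal/mol barrier above the complex of the two partners, in electronic energy at B3LYP-D3(BJ)/def2-SVP in the gas phase. Beside it stands a 12.0 kcal/mol barrier above the complex of the two partners, in electronic energy at ωB97M-V/def2-TZVP//B3LYP-D3(BJ)/def2-SVP in the gas phase.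

Is the transition state early, central or late? Early or late is judged here by the bond orders: on average the three forming and breaking bonds have come 40% of their way at the transition state (early under 40%, late over 60%), which makes it central; the place on the way, in per cent of the stretch, is a second measure.

Which of the two new bonds has come further at the transition state? At the transition state, C4-C5 is less advanced than B8-O9.

Do B8-O9 and C6-B8 change together or one after the other? Along the path C6-B8 lags behind B8-O9. In numbers, B8-O9 reaches half of its change at 45% of the stretch of the path in which the bonds change, and C6-B8 reaches half of its change at 71% of that stretch. Along the path the bonds change in one stage.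

And what do C4-C5, B8-O9 and C6-B8 look like out past the transition state? The point at 98% of the stretch of the path in which the bonds change has an electronic energy at B3LYP-D3(BJ)/def2-SVP in the gas phase of 20.1 kcal/mol below the complex of the two partners, with 1.54 Å for C4-C5 (bond order 0.94), 1.36 Å for B8-O9 (1.09), 2.39 Å for C6-B8 (0.10).

The path goes on beyond the point at 98% of that stretch: the energy there is still 16.3 kcal/mol above the minimum at the product end of the path. The step has a reaction energy that comes to -36.4 kcal/mol between the minima at the two ends of the path, in electronic energy at B3LYP-D3(BJ)/def2-SVP in the gas phase.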